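Start with what the forecaster had, and what it lacked. It had the structures, the bonds that change, the level and the medium; it had no number from the calculation. You get the same view of the reaction: `C[C@@H]([C@@H]1CN(C)C(=S)c2c(O1)nccc2)C[N:5](C)C.C([CH2:7][Br:9])=C>>C[C@H](C[N+:5]([CH2:7]C=C)(C)C)[C@@H]1CN(C)C(c2c(nccc2)O1)=S.[Br-:9]`.

The step is an SN2 attack on an alkyl halide by a tertiary amine.

What do the structures show? On the left, N5 is a neutral nitrogen carrying two methyl groups and a carbon chain, and C7 is a methylene carbon between a vinyl group and Br9. On the right, N5 bears a positive charge and four carbon groups, and Br9 stands alone as bromide. So N5-C7 forms and C7-Br9 breaks.

How high should the barrier be, then? The forecaster reasoned that two neutral molecules becoming a cation and an anion would separate charge, and that this would push the barrier up. It also expected help from several sides. The vinyl group should ease the attack at C7, and bromide should leave readily. The amine should be a fairly strong nucleophile, with its dimethylamino end reasonably exposed. The forecaster thought the large, dipolar substrate would stabilise the separating charges and cancel part of the barrier.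

And the geometry? The forecaster expected bromide to need substantial negative charge at the transition state. It concluded that the carbon-bromine bond should be well stretched there, while the nitrogen-carbon bond should be clearly longer than in the product. From all this the forecaster inferred one figure for the barrier and one for each bond.

Now to the calculation: gas-phase electronic energy is meant, measured from the isolated molecules, except where stated. A neural network potential named OrbMol v2 gave the energies and structures. How high is the climb? The reactants face a 20.7 kcal/mol barrier. The blind guess of 11.0 kcal/mol for the barrier came out 9.7 kcal/mol too low. A single initial conformer lies behind the barrier.

Next come the two bonds, and here bond orders (Wiberg) and charges are those of GFN2-xTB. Take the new bond. In the product you find N5-C7 at 1.52 Å at the path's product end. The saddle point has N5-C7 with a bond order of 0.35 at the transition state and an N5-C7 distance of 1.98 Å at the saddle point. The guess of 2.08 Å for N5-C7 lay 0.10 Å too long.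

What about the bond to bromine? The reactant side has C7-Br9 of length 1.96 Å in the path's first minimum. At the transition state you read C7-Br9 with a bond order of 0.45 at the saddle and a C7-Br9 distance of 2.56 Å at the saddle point. The guess of 2.48 Å for C7-Br9 turned out 0.08 Å too short. The potential was built to copy ωB97M-V/def2-TZVPD.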